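Notes to self on one pair. The tert-butyl member: `C[C:4]#[N+:8][CH2-:2].CC(C)(C)[C:7]#[CH:5]>>CC(C)(C)[C:7]1=[CH:5][CH2:2][N:8]=[C:4]1C`. The ethoxy member: `C[C:4]#[N+:8][CH2-:2].CCO[C:7]#[CH:5]>>CCO[C:7]1=[CH:5][CH2:2][N:8]=[C:4]1C`.

The pair shown is made of two reactions of a single class: each time, from left to right as drawn, a 1,3-dipolar cycloaddition of a nitrile ylide to an alkyne.

Same in both: the left-hand side holds the nitrile ylide `C[C:4]#[N+:8][CH2-:2]`, with a methyl group on C4, a formal plus on N8 and a formal minus on the methylene end C2. Its partner is a terminal alkyne, with the hydrogen on C5: `CC(C)(C)[C:7]#[CH:5]` in the tert-butyl member, `CCO[C:7]#[CH:5]` in the ethoxy member. The right-hand side is `CC(C)(C)[C:7]1=[CH:5][CH2:2][N:8]=[C:4]1C` in the tert-butyl member and `CCO[C:7]1=[CH:5][CH2:2][N:8]=[C:4]1C` in the ethoxy member. Each is a neutral five-membered ring with one nitrogen in it. Two bonds are new on the right: C4-C7 forms and C2-C5 forms. C7-C5 is triple on the left and double on the right, and the ylide's carbon-nitrogen triple bond is a double bond on the right. No pair of atoms bonded on the left is unbonded on the right; the formal charges are gone. The one group changed is the one on C7: tert-butyl, joined through its quaternary carbon, or ethoxy, joined through its oxygen. On both sides it sits directly on C7, an atom whose bonds change.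

The four numbers rest on the structures optimised in the gas phase; both reaction energies are defined alike: the difference between the separate, relaxed molecules of the two sides, with the left-hand side subtracted; reaction energies are ranked with their signs, the more negative being the lower, and not ranked at 1.0 kcal/mol or less apart; the level B3LYP-D3(BJ)/def2-SVP and electronic energy are common to the four reaction energies.

In the gas phase, -91.0 kcal/mol is computed as the reaction energy of the tert-butyl member, -102.9 kcal/mol as that of the ethoxy member: a difference of 11.9 kcal/mol, and the ethoxy member lies lower.

The reaction energies in a conductor-like polarizable continuum model of toluene are -90.4 kcal/mol (the tert-butyl member) and -102.1 kcal/mol (the ethoxy member): a difference of 11.7 kcal/mol, and the ethoxy member lies lower.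

Run the ethoxy member's reaction forwards and the tert-butyl member's backwards, on paper: the energy of that exchange is the ethoxy member's reaction energy less the tert-butyl member's.

Between the gas phase and the conductor-like model of toluene the shifts in reaction energy are +0.6 kcal/mol for the tert-butyl member, +0.8 kcal/mol for the ethoxy member; the difference between the two changes by 0.2 kcal/mol, from -11.9 kcal/mol to -11.7 kcal/mol.

For this class the count runs over 330 pairs, which draw on 305 reactions: this change of medium shifts a reaction energy by 0.6 kcal/mol and the difference within a pair by 0.2 kcal/mol, median sizes; in eight pairs out of ten the difference changes by at most 0.3 kcal/mol; a lower member is named in the gas phase in 193 pairs; in the conductor-like model of toluene that member stays lower in 183, gives way in none, and the call is too close in 10; the pairs counted for the class include this pair.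

Looking ahead to the next pair of this class, the difference in the conductor-like model of toluene can be put equal to the one in the gas phase, a rule that is off by 0.3 kcal/mol or less eight times out of ten; the lower member stays the lower in 183 of 193 pairs that can be ranked; for a single reaction energy the median shift is 0.6 kcal/mol: at least twice a difference's 0.2 kcal/mol; what is measured is the change of medium, not the error of the continuum model.

Carried over unchanged, this pair's difference would be off by 0.2 kcal/mol, within the 0.3 kcal/mol allowed; in the gas phase as in the conductor-like model of toluene, the lower reaction energy belongs to the ethoxy member.

How often such an estimate holds was counted on some computed cases of the class; for further cases it may hold less often.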